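At the reactant end of the path stand `C#CCB1OCCO1` and `CC(C)C=O`, every bond as drawn. The whole step, with labels on the reacting atoms, is `C1CO[B:6]([CH2:1][C:8]#[CH:7])O1.CC(C)[CH:2]=[O:5]>>CC(C)[C@@H:2]([CH:7]=[C:8]=[CH2:1])[O:5][B:6]1OCCO1`.

In the boron compound, B6 belongs to a five-membered ring with two oxygen atoms and two carbon atoms, and outside that ring it carries the methylene carbon C1. C1 is joined to C8, and C8 is tied by a triple bond to the terminal carbon C7, which carries one hydrogen. In the aldehyde, C2 carries an isopropyl group and one hydrogen and is double-bonded to O5.

As drawn, from left to right, this step is a propargylboration of an aldehyde, in which the far end of the triple bond takes the carbonyl carbon over a ring of six.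

Comparing the two sides of the drawing, two bonds form, C7-C2 and B6-O5, and one breaks, C1-B6. C8-C1 rises to a double bond, O5-C2 drops to a single bond, and C7-C8 stands as a double bond on the right. So B6 ends up bound to O5 in place of C1.

Energies are given in electronic energy at B3LYP-D3(BJ)/def2-SVP in the gas phase and a barrier is counted from the complex of the two partners, unless something else is named. By bond order is meant the Wiberg bond order in the IAO basis.

Take the pairs C7 and C2, B6 and O5, C1 and B6. 25% into the stretch of the path in which the bonds change, the electronic energy at B3LYP-D3(BJ)/def2-SVP in the gas phase stands at 7.8 kcal/mol above the complex of the two partners; C7-C2 is 2.96 Å long (bond order 0.04), B6-O5 is 1.79 Å long (0.43), C1-B6 is 1.63 Å long (0.86).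

Where does the transition state lie? 60% of the stretch of the path in which the bonds change lies before the transition state. Judged by how far the bond changes have come at the transition state, 40% on average (under 40% early, over 60% late), the transition state is central; the per cent of the stretch says where it lies on the way, which is another measure. The path has a single stage.

How high does the transition state stand? The calculation finds a barrier that comes to 11.8 kcal/mol in electronic energy above the complex of the two partners at B3LYP-D3(BJ)/def2-SVP in the gas phase. Alongside it stands a barrier that comes to 14.4 kcal/mol in electronic energy above the complex of the two partners at ωB97M-V/def2-TZVP//B3LYP-D3(BJ)/def2-SVP in the gas phase.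

Do B6-O5 and C1-B6 change together or one after the other? Along the path C1-B6 lags behind B6-O5. The two bonds at boron have their marks on the path: B6-O5 is half changed at 43% of the stretch of the path in which the bonds change, and C1-B6 is half changed at 72% of that stretch. The bond between the two carbon skeletons has its mark too: C7-C2 is half changed at 69% of that stretch.

The right side of the drawing is `[CH2:1]=[C:8]=[CH:7][C@@H:2]([O:5][B:6]1OCCO1)C(C)C`. There C2 carries O5, C7, the isopropyl group and one hydrogen. C7, C8 and C1 form a chain with two double bonds in a row, C1 being the terminal methylene carbon, and B6 keeps its five-membered ring, with O5 as its third oxygen. Look again at the same three pairs of atoms. 100% into the stretch of the path in which the bonds change, the electronic energy at B3LYP-D3(BJ)/def2-SVP in the gas phase stands at 19.3 kcal/mol below the complex of the two partners; C7-C2 is 1.54 Å long (bond order 0.94), B6-O5 is 1.36 Å long (1.11), C1-B6 is 2.42 Å long (0.10).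

The path goes on beyond the point at 100% of that stretch: the energy there is still 15.7 kcal/mol above the minimum at the product end of the path. The calculation gives a reaction energy of -35.0 kcal/mol in electronic energy between the minima at the two ends of the path at B3LYP-D3(BJ)/def2-SVP in the gas phase.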